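`[CuH:3]<-1(<-[CH:1](C[C@H]2COC3(N(C(C)C)C2=O)C=CC(=O)C=C3)=[CH2:5]1)<-[C:4]1N(C(=C(N1C)C)C)C`

Next to the copper Cu3 sit the hydride H3, the carbene carbon C4 between its two ring nitrogens, and the alkene C1-C5, which holds the metal side-on. The step to be followed is `[CuH:3]<-1(<-[CH:1](C[C@H]2COC3(N(C(C)C)C2=O)C=CC(=O)C=C3)=[CH2:5]1)<-[C:4]1N(C(=C(N1C)C)C)C>>[Cu:3]([C@H:1]([CH3:5])C[C@H]1COC2(N(C(C)C)C1=O)C=CC(=O)C=C2)<-[C:4]1N(C)C(=C(C)N1C)C`. The step is the shift of a hydride from copper to the end carbon of a bound alkene. The ligands on Cu3 at the start include a tetramethyl imidazolylidene carbene. At C1 the alkene carries a methylene link to a spiro ring system that bears an amide and a dienone, while C5 carries only hydrogens. In the drawing C5-H3 forms while Cu3-H3 and Cu3-C5 break. In the end form C1 is bonded to copper as an alkyl carbon, and C5 has become a methyl group.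

The drawing leaves some matters open. Which alkene carbon takes the hydride? The drawing set the direction of addition, the calculation did not choose it, and the direction that puts Cu3 on C5 is not told here. Does another group of the molecule take the hydride first? Whether the hydride would take another group of the molecule first was not examined. Which spin state does the complex occupy? All three points were computed with paired spins, as a singlet. The origin of both energies and geometries is OrbMol v2 (a neural network potential); OrbMol v2 aims to copy ωB97M-V/def2-TZVPD, and a small network taught at that level on like steps corrected energies and geometries alike.

The shape can now be followed, beginning with the bonds that break. Cu3-H3 is 1.57 Å in the reactant form and 1.62 Å at the transition state. Cu3-C5 is 2.02 Å in the reactant form, 2.03 Å at the saddle and 2.96 Å in the product form. Attention then passes to the new bond on the end carbon. C5-H3 moves from 1.56 Å at the saddle point to 1.10 Å in the product form. The former alkene link is followed next, as it becomes a bond between an alkyl carbon and a methyl carbon. C1-C5 moves from 1.39 Å through 1.45 Å in the transition state to 1.53 Å. Two contacts remain on copper at the finish, the alkyl carbon and the carbene carbon. In the product form Cu3-C1 stands at 1.96 Å, and Cu3-C4 passes from 1.91 Å at the saddle point to 1.93 Å in the product form.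

The energies complete the answer. Energies are gas-phase electronic energy, measured from the starting minimum. The hydride shift crosses an activation barrier of 16.4 kcal/mol. The barrier is that of a single initial conformer. The step ends 19.4 kcal/mol below its start. The same profile gives an activation barrier of 35.8 kcal/mol for the way back. One caution belongs with these figures. Electronic energies contain no zero-point energy, and a hydrogen moves in this step.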